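Which bonds change when the two molecules of `O[CH:7]=[O:3].C/[CH:8]=[C:4](/C)N>>C[CH:8]1[CH:7](O)[O:3][C:4]1(C)N` react, and what barrier does the step meet?

A hydroxyl group and a hydrogen sit on C7 of formic acid, `[O:3]=[CH:7]O`, and the same carbon is doubly bonded to O3. An amino group and a methyl group sit on C4 of the second molecule, `C/[CH:8]=[C:4](/C)N`, while a methyl group and a hydrogen sit on C8, and a double bond joins C4 and C8. The steps classed with this one are steps that start from two molecules, taken from a public data set and computed anew; they share one pattern of bonds with it: a carbon-carbon bond forms, a carbon-oxygen bond forms, a carbon-carbon double bond becomes a single bond and a carbon-oxygen double bond becomes a single bond. The class takes in which changing bonds share an atom and leaves out all else in a structure; in size the members go up to 10 non-hydrogen atoms.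

Each new bond joins an atom of one molecule to an atom of the other. The carbon-carbon bond that forms is C8-C7, between the alkene carbon that bears the hydrogen and the acid carbon. The carbon-oxygen bond that forms is C4-O3, between the alkene carbon that bears the amino group and the doubly bonded oxygen of the acid. C4-C8 drops to a single bond, and C7-O3 drops to a single bond. At the saddle point the reacting atoms C7, O3, C4 and C8 form a ring of four atoms. New in the product, `C[CH:8]1[CH:7](O)[O:3][C:4]1(C)N`, is a ring of three carbons and one oxygen. O3 now links C7 and C4, C7 bears the hydroxyl group beside O3, and C4 bears the amino group and the methyl group beside O3.

Both barriers count from the separated molecules, at B3LYP-D3(BJ)/def2-SVP, with geometries and harmonic frequencies of that level, as ideal gases at 298.15 K and 1 atm each; in this class two molecules meet at the saddle point. To the electronic barrier are added the changes in zero-point energy and thermal enthalpy and the entropy term, which is minus the temperature times the change in entropy. A correction of +14.6 kcal/mol leads from this step's barrier of 30.6 kcal/mol in electronic energy to 45.2 kcal/mol in free energy. Taken alone the entropy term amounts to +14.1 kcal/mol; joining two freely moving molecules into one unit at the saddle point trades translation and rotation for vibration. 181 steps of the class are counted: their median correction is +13.7 kcal/mol, and four of five run from +12.1 kcal/mol to +15.3 kcal/mol; this step's correction lies inside that range. With 13.7 kcal/mol added, the electronic barrier met the barrier in free energy within 1.6 kcal/mol in at least four of five counted steps; the same serves for a further step of the class. Tried on this step: 30.6 kcal/mol and 13.7 kcal/mol add up to 44.3 kcal/mol; the calculation gives 45.2 kcal/mol: 0.9 kcal/mol off, inside the margin.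

How often such an estimate holds was counted on some computed cases of the class; for further cases it may hold less often.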